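Let us begin with what is drawn on the board: `O=C[C:6]#[N+:3][S-:7].C[C:8]1=[CH:5]CCCC1=O>>C[C@@:8]12C(=O)CCC[C@@H:5]1[C:6](C=O)=[N:3][S:7]2`. On the left, C6 carries a formyl group and is tied through N3 to S7, and the formal charges sit on N3 and S7. In the other molecule, C8 carries a methyl group and stands next to the ring ketone, while C5 carries one hydrogen. On the right, C6-C5 forms and S7-C8 forms, C6-N3 drops from a triple to a double bond, and C5-C8 drops to a single bond.

The step drawn here, read from left to right, is a 1,3-dipolar cycloaddition of a nitrile sulfide to an alkene.

From these structures, the forecaster reasoned that the formyl group on C6 would lower the frontier orbital energies of the dipole. The forecaster expected both partners to be poor in electrons and the orbital match to be less than ideal. It thought the methyl-bearing C8 and its new quaternary centre would add a further cost. The forecaster judged nitrile sulfides very reactive and expected that to pull the barrier back. The forecaster reasoned that the dipole began high in energy and that two strong sigma bonds would replace two weaker pi bonds. The forecaster expected the lost enone conjugation and the quaternary centre to take back some of that gain.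

Now we want numbers, so we fix our ground rules: what follows is electronic energy at ωB97M-V/def2-TZVP on geometries from B3LYP-D3(BJ)/def2-SVP in the gas phase wherever nothing else is named, with each barrier counted from the separated molecules. The calculation puts the climb at a barrier of 5.5 kcal/mol in electronic energy above the separated molecules at ωB97M-V/def2-TZVP//B3LYP-D3(BJ)/def2-SVP in the gas phase. The blind forecast of 16.0 kcal/mol for the barrier in electronic energy above the separated molecules at ωB97M-V/def2-TZVP//B3LYP-D3(BJ)/def2-SVP in the gas phase came out 10.5 kcal/mol too high.

We can write several honest numbers for this one saddle point. Zero-point energy is the vibrational energy that a molecule keeps even in its lowest vibrational state. With that term included, we write a barrier of 6.3 kcal/mol in electronic energy with zero-point energy above the separated molecules at ωB97M-V/def2-TZVP//B3LYP-D3(BJ)/def2-SVP in the gas phase. Enthalpy brings us to a barrier of 5.9 kcal/mol in enthalpy above the separated molecules at ωB97M-V/def2-TZVP//B3LYP-D3(BJ)/def2-SVP in the gas phase. Free energy is the next entry on the board, and there we have a barrier of 18.9 kcal/mol in free energy (harmonic, 1 atm) above the separated molecules at ωB97M-V/def2-TZVP//B3LYP-D3(BJ)/def2-SVP in the gas phase. Going from electronic energy to free energy (harmonic, 1 atm) at B3LYP-D3(BJ)/def2-SVP in the gas phase raises the barrier, counted from the separated molecules, by 13.4 kcal/mol. Treating the low modes differently gives a barrier of 19.5 kcal/mol in free energy (low modes after Grimme, 1 atm) above the separated molecules at ωB97M-V/def2-TZVP//B3LYP-D3(BJ)/def2-SVP in the gas phase. The standard state comes next, with a barrier of 17.0 kcal/mol in free energy (harmonic, 1 M) above the separated molecules at ωB97M-V/def2-TZVP//B3LYP-D3(BJ)/def2-SVP in the gas phase and a barrier of 17.6 kcal/mol in free energy (low modes after Grimme, 1 M) above the separated molecules at ωB97M-V/def2-TZVP//B3LYP-D3(BJ)/def2-SVP in the gas phase on the board.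

Where do we start the count? The two partners can settle into a complex, and that minimum offers us a second zero. From there, the saddle point stands at a barrier of 10.9 kcal/mol in electronic energy above the complex of the two partners at ωB97M-V/def2-TZVP//B3LYP-D3(BJ)/def2-SVP in the gas phase. The same zero in free energy carries a barrier of 13.4 kcal/mol in free energy (harmonic, 1 atm) above the complex of the two partners at ωB97M-V/def2-TZVP//B3LYP-D3(BJ)/def2-SVP in the gas phase. How far apart do the two zeros lie? Counted from the complex of the two partners the barrier in electronic energy at B3LYP-D3(BJ)/def2-SVP in the gas phase is 8.5 kcal/mol higher than counted from the separated molecules. Keep basis-set superposition in mind: with a double-zeta basis, partners that sit close use each other's basis functions, so the complex and the saddle point both come out a few kcal/mol too low relative to the separated molecules.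

Now, where does the step lead? The path delivers a -49.8 kcal/mol reaction energy in electronic energy between the minima at the two ends of the path at ωB97M-V/def2-TZVP//B3LYP-D3(BJ)/def2-SVP in the gas phase. The geometry level shows a -37.2 kcal/mol reaction energy in electronic energy between the minima at the two ends of the path at B3LYP-D3(BJ)/def2-SVP in the gas phase. The molecules show a -55.2 kcal/mol reaction energy in electronic energy between the separate, relaxed molecules of the two sides at ωB97M-V/def2-TZVP//B3LYP-D3(BJ)/def2-SVP in the gas phase. The blind forecast of -48.0 kcal/mol for the reaction energy in electronic energy between the separate, relaxed molecules of the two sides at ωB97M-V/def2-TZVP//B3LYP-D3(BJ)/def2-SVP in the gas phase came out 7.2 kcal/mol too high.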